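`COC(=O)[N:1]=[N+:5]=[N-:8].N#CC[CH:2]=[CH2:6]`

What happens to the atoms when this azide meets this alkene?

Let us begin with the ring of atoms in which the bonds change. It has five members: N1, N5 and N8 from the azide, C2 and C6 from the alkene. The reaction as drawn is `COC(=O)[N:1]=[N+:5]=[N-:8].N#CC[CH:2]=[CH2:6]>>COC(=O)[N:1]1[N:5]=[N:8][CH2:6][C@@H:2]1CC#N`. The step drawn here, read from left to right, is a 1,3-dipolar cycloaddition of an azide to an alkene.

Read the left side atom by atom. N1 carries the ester group and is joined to N5, and N5 is joined to the terminal nitrogen N8. N5 bears the formal positive charge and N8 the formal negative charge. N1 and N8 stand at the two ends of the chain of three nitrogens, linked to each other through N5 alone. In the alkene, C2 and C6 share the double bond. C2 bears the short chain that ends in the cyano group, and C6 is the methylene end.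

Now read the right side. N1-C2 forms and N8-C6 forms, and these are the two new bonds. Each end of the nitrogen chain is now joined to one alkene carbon, so a ring closes. N1-N5 drops to a single bond, and C2-C6 drops to a single bond. N5 keeps its two nitrogen neighbours, the ester group stays on N1, and the chain with the cyano group stays on C2.

Some conventions are needed for the numbers. Read every energy as electronic energy at B3LYP-D3(BJ)/def2-SVP in the gas phase unless the sentence names something else, and every barrier as measured from the complex of the two partners. Bond orders are Wiberg bond orders in the IAO basis and charges are IAO charges.

Now look at the two pairs of atoms that become new bonds, N1-C2 and N8-C6. In the calculation, 1% of the way along the stretch of the path in which the bonds change the electronic energy at B3LYP-D3(BJ)/def2-SVP in the gas phase lies 10.9 kcal/mol above the complex of the two partners; N1-C2 measures 2.53 Å (bond order 0.05), N8-C6 measures 2.65 Å (0.05).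

Where does the transition state lie?

45% of the stretch of the path in which the bonds change lies before the transition state.

How high does the barrier stand?

The climb comes out as a 19.9 kcal/mol barrier above the complex of the two partners, in electronic energy at B3LYP-D3(BJ)/def2-SVP in the gas phase. Beside it stands a 24.7 kcal/mol barrier above the complex of the two partners, in electronic energy at ωB97M-V/def2-TZVP//B3LYP-D3(BJ)/def2-SVP in the gas phase.

How far have the two forming bonds come at the transition state?

At the transition state the two forming bonds stand, on average, at 35% of their change in bond order; under 40% counts as early and over 60% as late, so it is early; the per cent of the stretch measures something else, the place on the way. The path runs in one stage.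

Look again at N1-C2 and N8-C6. Then, 45% of the way along the stretch of the path in which the bonds change the electronic energy at B3LYP-D3(BJ)/def2-SVP in the gas phase lies 19.9 kcal/mol above the complex of the two partners; N1-C2 measures 2.16 Å (bond order 0.30), N8-C6 measures 2.12 Å (0.38).

From the point at 45% of that stretch the energy has 42.4 kcal/mol yet to fall to the minimum at the product end of the path. The calculation assigns the step a reaction energy of -22.5 kcal/mol between the minima at the two ends of the path, in electronic energy at B3LYP-D3(BJ)/def2-SVP in the gas phase.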